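`[CH2:5]=[CH:7][CH:2]=[CH2:3].C[N:1]=[O:9]>>C[N:1]1[CH2:5][CH:7]=[CH:2][CH2:3][O:9]1`

`F/[CH:5]=[CH:7]/[CH:2]=[CH2:3].C[N:1]=[O:9]>>C[N:1]1[C@@H:5](F)[CH:7]=[CH:2][CH2:3][O:9]1`

The two reactions shown share their class: either one, taken from left to right as drawn, is a hetero-Diels-Alder reaction of a diene with a heterodienophile.

The single change between the two structures is one atom on C5: the hydrogen member carries hydrogen there, and the fluoro member carries fluorine. On the left-hand side of each reaction stand two molecules: the carbon chain C5, C7, C2, C3, and a molecule in which N1 carries a methyl group and is joined to O9. On the right-hand side stands one molecule, a six-membered ring of N1, C5, C7, C2, C3 and O9. Two bonds stand on the right-hand side that the left-hand side lacks: C5-N1 forms and C3-O9 forms. C5-C7 drops to a single bond, C2-C3 drops to a single bond, N1-O9 drops to a single bond, and C7-C2 rises to a double bond. The fluorine of the fluoro member stands on C5 on both sides: on the left-hand side on a terminal carbon of the chain, on the right-hand side on the ring carbon bonded to N1. C5 is thus itself an atom whose bonds change.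

Either member's reaction energy is a difference between the separate, relaxed molecules of the two sides: right-hand side less left-hand side; structures are not part of the comparison: reactants and products are the gas-phase ones in both media; reaction energies are ranked with their signs, the more negative being the lower, and not ranked at 1.0 kcal/mol or less apart; what is compared throughout is the electronic reaction energy at B3LYP-D3(BJ)/def2-SVP. In the gas phase the reaction energy of the hydrogen member is -36.1 kcal/mol and that of the fluoro member -40.5 kcal/mol; the fluoro member's reaction energy is the lower of the two, by 4.4 kcal/mol. In a conductor-like polarizable continuum model of acetonitrile, -34.7 kcal/mol is computed as the reaction energy of the hydrogen member, -39.6 kcal/mol as that of the fluoro member, so that the fluoro member lies 4.9 kcal/mol lower. The difference, the fluoro member's reaction energy less the hydrogen member's, is what a formal exchange would cost or give: the fluoro member's reaction forwards together with the hydrogen member's backwards. The shifts from the gas phase to the conductor-like model of acetonitrile are +1.4 kcal/mol (the hydrogen member) and +0.9 kcal/mol (the fluoro member); the difference was -4.4 kcal/mol and becomes -4.9 kcal/mol: a change of 0.5 kcal/mol. For this class the count runs over 479 pairs, which draw on 470 reactions: the median shift of a reaction energy is 2.1 kcal/mol in size, the median change of a difference 0.6 kcal/mol; eight in ten differences change by 1.3 kcal/mol or less; for the 337 pairs that can be ranked in the gas phase, the ranking in the conductor-like model of acetonitrile is the same in 318, reversed in 1 and too close to call in 18; this pair is part of that count. If the pair is a new one of this class, no correction is applied: the difference in the gas phase is taken over in the conductor-like model of acetonitrile, and eight times out of ten that misses by 1.3 kcal/mol or less; in 318 of the 337 ranked pairs the lower member stays the same; for a single reaction energy the median shift is 2.1 kcal/mol, two times the difference's 0.6 kcal/mol or more; the accuracy of the continuum model is not what these counts test. For this pair the rule is off by 0.5 kcal/mol, a miss within the 1.3 kcal/mol that covers eight pairs in ten; in the gas phase as in the conductor-like model of acetonitrile, the lower reaction energy belongs to the fluoro member.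

How often such an estimate holds was counted on some computed cases of the class; for further cases it may hold less often.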